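Chloro member: `Cl[C:9]#[N+:3][O-:2].COC[C:5](C(=O)OC)=[CH2:1]>>COC[C@@:5]1(C(=O)OC)[O:2][N:3]=[C:9](Cl)[CH2:1]1`

Hydrogen member: `[CH:9]#[N+:3][O-:2].COC[C:5](C(=O)OC)=[CH2:1]>>COC[C@@:5]1(C(=O)OC)[O:2][N:3]=[CH:9][CH2:1]1`

The pair shown is made of two reactions of a single class: from left to right as drawn, a 1,3-dipolar cycloaddition of a nitrile oxide to an alkene each time.

One swap separates the two reactions: the group on C9 is a chlorine atom in the chloro member and a hydrogen atom in the hydrogen member. Left-hand side, each member: two separate molecules. One is the nitrile oxide, a chain of C9, N3 and O2 with a formal plus charge on N3 and a formal minus charge on O2. The other is the alkene, with a methylene end C1 doubly bonded to C5, and C5 carrying a methoxymethyl group and a methyl ester group. Right-hand side: one molecule, a five-membered ring running C5, O2, N3, C9, C1 and back to C5, with no formal charges. Two bonds are new on the right: C9-C1 and O2-C5. C1-C5 drops to a single bond. C9-N3 is drawn triple on the left and double on the right. No bond between labelled atoms is gone altogether. The changed group sits directly on C9 on both sides: on the left at the chain end of the nitrile oxide, on the right on the ring carbon doubly bonded to N3 and singly to C1. C9 is one of the atoms whose bonds change.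

Reaction energies are ranked with their signs, the more negative being the lower, and not ranked at 1.0 kcal/mol or less apart; the reaction energies compared are electronic ones, for the gas phase; reactants and products keep the structures optimised at B3LYP-D3(BJ)/def2-SVP, at whichever level their energy is computed; either member's reaction energy is a difference between the separate, relaxed molecules of the two sides: right-hand side less left-hand side.

At B3LYP/def2-SVP, -46.4 kcal/mol is computed as the reaction energy of the chloro member, -36.7 kcal/mol as that of the hydrogen member, so that the chloro member lies 9.7 kcal/mol lower.

At B3LYP-D3(BJ)/def2-SVP the chloro member shows a reaction energy of -52.8 kcal/mol, the hydrogen member one of -42.1 kcal/mol; the two differ by 10.7 kcal/mol, with the chloro member the lower.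

The difference, the hydrogen member's reaction energy less the chloro member's, is what a formal exchange would cost or give: the hydrogen member's reaction forwards together with the chloro member's backwards.

The chloro member's reaction energy shifts by -6.4 kcal/mol between B3LYP/def2-SVP and B3LYP-D3(BJ)/def2-SVP; the hydrogen member's shifts by -5.4 kcal/mol: the difference goes from +9.7 kcal/mol to +10.7 kcal/mol, a change of 1.0 kcal/mol.

From 961 reactions of this class 865 pairs were formed and counted: one reaction energy shifts by 7.4 kcal/mol and a pair's difference by 0.6 kcal/mol (median sizes); in eight pairs out of ten the difference changes by 1.3 kcal/mol at most; a lower member can be named at B3LYP/def2-SVP in 597 pairs: at B3LYP-D3(BJ)/def2-SVP the same member is lower in 528, the other in 8, and the call is too close in 61; this pair was itself counted.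

For a pair of the class that was not counted, carry the difference at B3LYP/def2-SVP over unchanged; eight times out of ten the difference at B3LYP-D3(BJ)/def2-SVP lies within 1.3 kcal/mol of that; in 528 of the 597 ranked pairs the lower member stays the same; for a single reaction energy the median shift is 7.4 kcal/mol, two times the difference's 0.6 kcal/mol or more; the accuracy of either level is not what these counts test.

For this pair the rule is off by 1.0 kcal/mol, a miss within the 1.3 kcal/mol that covers eight pairs in ten; the ranking is the same both times: the chloro member lies lower at B3LYP/def2-SVP and at B3LYP-D3(BJ)/def2-SVP.

How often such an estimate holds was counted on some computed cases of the class; for further cases it may hold less often.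

With the geometries unchanged, a better level, ωB97M-V/def2-TZVP, gives reaction energies of -60.3 kcal/mol for the chloro member and -48.6 kcal/mol for the hydrogen member.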